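Question: what does "the barrier" of the rearrangement `CO[C:4](=[CH2:9])[O:2][CH2:7]/[CH:5]=[CH:6]/C1CCC1>>CO[C:4]([CH2:9][C@@H:6](C1CCC1)[CH:5]=[CH2:7])=[O:2]` mean, and how does its value depend on how it is quoted?

Answer. In the reactant `[CH2:9]=[C:4](OC)[O:2][CH2:7]/[CH:5]=[CH:6]/C1CCC1`, C4 carries a methoxy group, the methylene end C9 and the oxygen O2. O2 is linked through the methylene C7 to the alkene carbons C5 and C6, and C6 bears a cyclobutyl ring. C9-C6 forms and O2-C7 breaks. C4-O2 rises to a double bond, as does C7-C5, while C9-C4 drops to a single bond, as does C5-C6. The reacting atoms form a ring of six atoms at the transition state, a chair.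

The forecaster reasoned that the methoxy group on C4 would support the developing carbonyl group, so that the barrier should lie below that of a plain allyl vinyl ether. It thought the cyclobutyl group would hamper bond formation at C6 only slightly. For the reaction energy the forecaster argued that the new ester carbonyl should make the step clearly energy-releasing, and it expected the change from an internal to a terminal alkene to take a small part of that back.

On conventions, energies are given in electronic energy at ωB97M-V/def2-TZVP//B3LYP-D3(BJ)/def2-SVP in the gas phase, unless something else is named, and a barrier is counted from the reactant at its lowest located minimum. The saddle point then stands at a barrier of 24.0 kcal/mol in electronic energy above the reactant at its lowest located minimum at ωB97M-V/def2-TZVP//B3LYP-D3(BJ)/def2-SVP in the gas phase. The blind forecast of 25.0 kcal/mol for the barrier in electronic energy above the reactant at its lowest located minimum at ωB97M-V/def2-TZVP//B3LYP-D3(BJ)/def2-SVP in the gas phase came out 1.0 kcal/mol too high, which counts as a hit. Across the whole step the calculation finds a -35.2 kcal/mol reaction energy in electronic energy between the separate, relaxed molecules of the two sides at ωB97M-V/def2-TZVP//B3LYP-D3(BJ)/def2-SVP in the gas phase. On that quantity, the blind forecast of -21.0 kcal/mol for the reaction energy in electronic energy between the separate, relaxed molecules of the two sides at ωB97M-V/def2-TZVP//B3LYP-D3(BJ)/def2-SVP in the gas phase came out 14.2 kcal/mol too high.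

Now the kind of energy. Adding the vibrational ground level leads to a barrier of 22.6 kcal/mol in electronic energy with zero-point energy above the reactant at its lowest located minimum at ωB97M-V/def2-TZVP//B3LYP-D3(BJ)/def2-SVP in the gas phase. The enthalpy of activation is the difference in heat content between saddle point and reactant, thermal terms included. Its value here is a barrier of 22.3 kcal/mol in enthalpy above the reactant at its lowest located minimum at ωB97M-V/def2-TZVP//B3LYP-D3(BJ)/def2-SVP in the gas phase. The harmonic treatment yields a barrier of 24.2 kcal/mol in free energy (harmonic, 1 atm) above the reactant at its lowest located minimum at ωB97M-V/def2-TZVP//B3LYP-D3(BJ)/def2-SVP in the gas phase. With the other treatment of the low modes and the other standard state one has a barrier of 23.3 kcal/mol in free energy (low modes after Grimme, 1 M) above the reactant at its lowest located minimum at ωB97M-V/def2-TZVP//B3LYP-D3(BJ)/def2-SVP in the gas phase.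

Next the level of theory, on unchanged geometries: the barrier in electronic energy above the reactant at its lowest located minimum in the gas phase, always with the saddle point and the minima on both sides as optimised at B3LYP-D3(BJ)/def2-SVP, comes to 19.2 kcal/mol at B3LYP-D3(BJ)/def2-SVP, 24.4 kcal/mol at M06-2X/6-31G(d), 20.9 kcal/mol at PBE0-D3(BJ)/def2-TZVP, 24.2 kcal/mol at ωB97X-D/def2-TZVP and 24.0 kcal/mol at ωB97M-V/def2-TZVP. Against the geometry's own level, in electronic energy in the gas phase, the change from B3LYP-D3(BJ)/def2-SVP to M06-2X/6-31G(d)//B3LYP-D3(BJ)/def2-SVP raises the barrier, counted from the reactant at its lowest located minimum, by 5.3 kcal/mol. Likewise, in electronic energy in the gas phase, the change from B3LYP-D3(BJ)/def2-SVP to PBE0-D3(BJ)/def2-TZVP//B3LYP-D3(BJ)/def2-SVP raises the barrier, counted from the reactant at its lowest located minimum, by 1.8 kcal/mol. Finally among the levels, in electronic energy in the gas phase, the change from B3LYP-D3(BJ)/def2-SVP to ωB97X-D/def2-TZVP//B3LYP-D3(BJ)/def2-SVP raises the barrier, counted from the reactant at its lowest located minimum, by 5.1 kcal/mol.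

The media remain. For acetonitrile, going from the gas phase to the SMD (solvation model based on density) continuum model of acetonitrile at B3LYP-D3(BJ)/def2-SVP, in electronic energy, moves the barrier, counted from the reactant at its lowest located minimum, by 0.0 kcal/mol, which counts as about the same. For toluene, going from the gas phase to the SMD (solvation model based on density) continuum model of toluene at B3LYP-D3(BJ)/def2-SVP, in electronic energy, moves the barrier, counted from the reactant at its lowest located minimum, by 0.0 kcal/mol, which counts as about the same.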